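How far along its path does the saddle point of this step lie, and where does that put it among steps of its kind?

Let us begin at the reactant end of the path, before any bond has started to change, and write the whole step down as drawn: `CO[C@@H:3]1[C:9](=O)[CH:5]=[C:6]1c1cccnc1>>CO/[CH:3]=[C:6](/c1cccnc1)[CH:5]=[C:9]=O`. The step drawn here, read from left to right, is an electrocyclic ring opening of a cyclobutenone to a vinylketene.

Now take the reactant, `CO[C@@H:3]1[C:9](=O)[CH:5]=[C:6]1c1cccnc1`, atom by atom. Its ring has four members, and all four are reacting atoms. C3 is bonded to C9 and to C6, and C5 closes the ring between C9 and C6. C9 is the carbonyl carbon of a ring ketone, with its oxygen outside the ring and no hydrogen on it. C5 and C6 share the carbon-carbon double bond of the ring. C3 is the one saturated carbon of the ring. It carries a hydrogen and a methoxy group, and it is drawn as a stereocentre. C5 carries a hydrogen. C6 carries a pyridine ring, attached through the carbon next but one to the pyridine nitrogen. The methoxy group therefore stands on one end of the bond that will break, and the carbonyl group supplies the other end. The pyridine ring stands on the neighbouring atom C6.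

Turn to the product, `CO/[CH:3]=[C:6](/c1cccnc1)[CH:5]=[C:9]=O`. The ring of four is gone, and an open chain runs from C3 through C6 and C5 to C9. Each group has stayed on its atom: the methoxy group and the hydrogen on C3, the pyridine ring on C6, the hydrogen on C5, the oxygen on C9.

Four bonds change. C9-C3 breaks, and this is the single bond between the carbonyl carbon and the carbon bearing the methoxy group. No new bond appears between atoms that were apart in the reactant. The other three bonds change their order. C9-C5 rises to a double bond, which leaves C9 doubly bonded both to C5 and to its oxygen: this is the ketene end of the chain. C6-C3 rises to a double bond, which has the methoxy group at its far end and the pyridine ring at its near end. C5-C6 drops to a single bond, and it now links the two unsaturated parts of the chain.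

How far a bond has come means the share that it has made of its change in Wiberg bond order between the path's two ends; energies are electronic, at B3LYP-D3(BJ)/def2-SVP, in the gas phase, counted from the minimum at the reactant end of the path. 33.1 kcal/mol is the barrier, +1.4 kcal/mol the reaction energy. At the saddle point C9-C3 measures 2.12 Å (bond order 0.40). The breaking bond has come 57% of its way at the saddle point; the 632 steps of its class computed alike show a median of 59%, eight of ten between 56% and 63%: this step lies at the lower edge of that span, within a point of its end. Halved at the median of their reaction energies, -1.5 kcal/mol, these steps show a median of 58% at the saddle points of the half with the lower reaction energies and of 60% in the other half: in this class the bonds have come less far at the saddle points of the steps with the lower reaction energies; this step is of the half with the higher reaction energies. Beside two other classes computed alike, from the most downhill on, each with its median reaction energy and the median of how far the bonds have come at its saddle points: an epoxidation of an alkene by a peracid (the Prilezhaev reaction), 120 steps: -52.6 kcal/mol, 28%; a Claisen-type [3,3]-sigmatropic rearrangement of an allyl vinyl or allyl aryl ether, sulfide or amine, 2,117 steps: -16.3 kcal/mol, 44%; this step's class, 632 steps: -1.5 kcal/mol, 59%. On a next step of this step's class allow for 4 points to either side of the class's median: eight of ten or more of its steps lie within that; less far the lower that next step's reaction energy.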